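Bonds to make and break, read from `CC[C:9](CC=O)([CH2:2]C)[Se@@:6](C)=[O:8]>>CC/[C:9](CC=O)=[CH:2]/C.C[Se:6][OH:8]`: H2-O8 forms, H2-C2 breaks and C9-Se6 breaks. As drawn, from left to right, this step is a selenoxide syn elimination. The reactant is one molecule. C9 carries four groups: Se6, an ethyl group, C2, and a methylene that leads on to an aldehyde group. C2 is the methylene of a second ethyl group, and it bears a methyl group and two hydrogens, one of them H2. Se6 bears a methyl group and O8, is drawn as a stereocentre, and has a double bond to O8. The step gives two molecules. In the first, C2-C9 rises to a double bond: C9 keeps its ethyl group and the methylene with the aldehyde group, and C2 keeps its methyl group and one hydrogen, with that methyl group drawn trans to the ethyl group on C9. In the second, Se6 bears its methyl group and a single bond to O8, and O8 now bears the former H2. Both barriers are electronic energies in the gas phase, counted from the reactant at its lowest located minimum, on geometries from B3LYP-D3(BJ)/def2-SVP. The barrier of this step: 16.4 kcal/mol at B3LYP/def2-SVP; 17.7 kcal/mol at B3LYP-D3(BJ)/def2-SVP; the move, +1.3 kcal/mol. That move has a median of +0.8 kcal/mol in its class (151 steps computed alike) and runs from +0.1 kcal/mol to +1.9 kcal/mol in eight of ten: this step lies inside that span. The allowance is larger than the size of the class's median move, +0.8 kcal/mol, and carries more weight; for a next step computed alike expect the barrier at B3LYP-D3(BJ)/def2-SVP within 1.1 kcal/mol of its barrier at B3LYP/def2-SVP plus the class's median: in the class itself that held for eight of ten or more of the steps. Before anything is added, this step's two barriers stand 1.3 kcal/mol apart; the median puts the sum at 17.2 kcal/mol, a distance of 0.5 kcal/mol: within the allowance. This step does not belong to the 151 steps counted. With the geometries unchanged, a better level, ωB97M-V/def2-TZVP, gives this step a barrier of 26.0 kcal/mol.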